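`[H]/[N:1]=[C:8](/[CH:3]=[NH2+])[N:6]([C:2](=C)N)[CH2-:9]`

Notes to self on the shift of the aminovinyl group. The bonds that have to be made and broken: C3-C2 forms and C2-N6 breaks. Everything else is bookkeeping around those two.

Starting structure, with labels: `[H]/[N:1]=[C:8](/[CH:3]=[NH2+])[N:6]([C:2](=C)N)[CH2-:9]`. N6 is the hub. It carries three carbons: C8 of the imine carbon, the anionic methylene C9, and C2, which is the carbon of the aminovinyl group. C8 is double bonded to N1 and carries C3, and C3 is drawn as an iminium carbon with a formal positive charge on its nitrogen. The formal negative charge sits on C9. The molecule has both formal charges in one skeleton and is neutral overall.

Product, with labels: `[H]/[N:1]=[C:8](/[CH:3](N)[C:2](=C)N)[N:6]=[CH2:9]`. Here C2 has left N6 and is attached to C3. C3 now bears a plain amino group, a hydrogen, C8 and C2. In the drawing C9-N6 rises to a double bond, and both formal charges are gone. C2 moves from N6 over to C3, with C8 as the atom between the two ends of the migration.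

Questions to carry along the path. Where does the transition state lie in the stretch where the bonds change? Do the two bonds change together, or one after the other? How high is the climb, and where does the energy stand at the product end?

Conventions, once: bond orders are Wiberg bond orders in the IAO basis; energies are given in electronic energy at B3LYP-D3(BJ)/def2-SVP in the gas phase, unless something else is named, and a barrier is counted from the minimum at the reactant end of the path.

What to look at on the way up is the pair of distances from C2, one to N6 and one to C3. In the calculation, at 25% of the stretch of the path in which the bonds change the electronic energy at B3LYP-D3(BJ)/def2-SVP in the gas phase is 19.3 kcal/mol above the minimum at the reactant end of the path, with C3-C2 at 2.43 Å (bond order 0.07), C2-N6 at 1.56 Å (0.84).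

Next thing to locate is the top of the path. By the computed profile, the transition state comes at 45% of the stretch of the path in which the bonds change. Judging the saddle point by the bonds themselves, judged by how far the bond changes have come, the transition state is early. And which of the two is further along there? The computed bond orders say that at the transition state, C2-N6 is further along than C3-C2.

To pin each bond down on its own scale I note the midpoints. For the breaking bond, C2-N6 is half changed at 42% of the stretch of the path in which the bonds change. For the forming bond, C3-C2 is half changed at 63% of that stretch. As for the sequence, along the path C3-C2 lags behind C2-N6. On the shape of the whole profile, the path has a single stage.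

Now the height. The calculation gives a 29.3 kcal/mol barrier in electronic energy above the minimum at the reactant end of the path at B3LYP-D3(BJ)/def2-SVP in the gas phase. The single-point energies on the same geometries come out as a 27.4 kcal/mol barrier in electronic energy above the minimum at the reactant end of the path at ωB97M-V/def2-TZVP//B3LYP-D3(BJ)/def2-SVP in the gas phase.

Last, the product end, where the thing to check is again the two distances from C2 and where the energy stands relative to the start: at 100% of the stretch of the path in which the bonds change the electronic energy at B3LYP-D3(BJ)/def2-SVP in the gas phase is 19.1 kcal/mol below the minimum at the reactant end of the path, with C3-C2 at 1.68 Å (bond order 0.88), C2-N6 at 2.52 Å (0.01).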